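`[H]/[N:7]=[CH:1]/N.C[CH:5](C)[CH2:9]N`

C1-H9 and N7-H5 to make, H9-C9 and H5-C5 to break, in `[H]/[N:7]=[CH:1]/N.C[CH:5](C)[CH2:9]N>>C[C:5](C)=[CH:9]N.N[CH2:1][NH2:7]`. In this step a carbon-hydrogen bond forms, a hydrogen-nitrogen bond forms, two carbon-hydrogen bonds break, a carbon-carbon single bond becomes a double bond and a carbon-nitrogen double bond becomes a single bond; the steps of its class, steps that start from two molecules, taken from a public data set and computed anew, all share this pattern of bonds between the same elements. Membership goes by the changing bonds and by which of them share an atom, not by what else the molecules bear; the largest member has 9 non-hydrogen atoms. One reactant is formamidine: C1 is double-bonded to N7 and carries one hydrogen and an amino group, and N7 carries one hydrogen. The other is isobutylamine: C5 carries two methyl groups and H5 and is bonded to C9, and C9 carries an amino group, H9 and one further hydrogen. Both molecules are neutral as drawn. H9 and H5 are the two hydrogens that change partner, and they start on neighbouring carbons of the amine. H9 ends on C1 and H5 ends on N7, and these two atoms are neighbours as well. At the saddle point the reacting atoms form a ring of six atoms, running C1, N7, H5, C5, C9, H9 and back to C1. New in the products is the double bond between C5 and C9, with two methyl groups on C5 and an amino group and one hydrogen on C9. The other product is methanediamine: C1 now bears two hydrogens, the former H9 among them, and two nitrogens, and N7 bears two hydrogens, the former H5 among them. The two barriers are taken from the separated molecules; one level serves throughout, B3LYP-D3(BJ)/def2-SVP, for geometries and harmonic frequencies too; free energies are for ideal gases at 1 atm each, 298.15 K; in this class two molecules meet at the saddle point. The Gibbs free energy of activation is the electronic barrier plus the changes in zero-point energy and thermal enthalpy, plus the entropy term, which is minus the temperature times the change in entropy. A correction of +9.2 kcal/mol leads from this step's barrier of 47.5 kcal/mol in electronic energy to 56.7 kcal/mol in free energy. The entropy term alone comes to +13.0 kcal/mol: at the saddle point two molecules move as one unit, and free motion has turned into vibration. Among 43 steps of this class the correction runs from +7.4 kcal/mol to +9.4 kcal/mol in four cases of five, with +8.6 kcal/mol as its median; the step told here lies inside that range. An estimate for a further step of the class: its electronic barrier and 8.6 kcal/mol on top, give or take 1.2 kcal/mol; at least four counted steps in five bear that out. The rule's answer for this step is 56.1 kcal/mol, the calculated barrier 56.7 kcal/mol; they part by 0.6 kcal/mol: inside the margin. This step's electronic barrier is better taken from ωB97M-V/def2-TZVP, which on the same geometries gives 59.0 kcal/mol.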